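`Cl[CH2:3][C:9]([CH:7]=[N+:6]=[N-:2])=[O:1]>>[N:2]#[N:6].Cl[CH2:3][CH:7]=[C:9]=[O:1]`

`O=[C:9]([CH:7]=[N+:6]=[N-:2])[CH2:3]c1ccncc1>>[N:2]#[N:6].O=[C:9]=[CH:7][CH2:3]c1ccncc1`

As drawn, from left to right, either reaction is a Wolff rearrangement.

The chloro member and the 4-pyridyl member share one core, so I'll write it out once. Each reactant is an alpha-diazo ketone. The carbonyl carbon C9 carries the oxygen O1 and has two carbon neighbours: the diazo carbon C7 and the methylene carbon C3. C7 has one hydrogen and is bonded to N6, and N6 is bonded to the terminal nitrogen N2.

The bond changes are identical in both members. One bond forms and two break: C3-C7 forms, C3-C9 breaks and C7-N6 breaks. So C3 leaves C9 and ends up on C7, C9-C7 rises to a double bond, and N6-N2 rises to a triple bond.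

The one group that differs is the substituent on C3. In the chloro member it is a chlorine atom. In the 4-pyridyl member it is a six-membered pyridine ring, attached through the ring carbon opposite the ring nitrogen. Either way, the group sits directly on an atom that gains one bond and loses one, and its own bond to C3 stays intact.

The products are dinitrogen, from N6 and N2, and a ketene in which C9 is double-bonded to both O1 and C7, with C7 bearing C3 and its group.

The two barriers have the same kind of zero: the reactant at its lowest located minimum; one set of geometries, from B3LYP-D3(BJ)/def2-SVP, serves both kinds of energy, and the harmonic frequencies come from there too; gaps of 1.0 kcal/mol or less are left uncalled; every barrier below is computed at B3LYP-D3(BJ)/def2-SVP in the gas phase; 298.15 K and 1 atm, ideal gas, are the conditions of the free energies.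

In electronic energy one finds a barrier of 49.0 kcal/mol for the chloro member and of 43.6 kcal/mol for the 4-pyridyl member; the 4-pyridyl member's is the lower by 5.4 kcal/mol.

The chloro member's barrier stands at 43.6 kcal/mol and the 4-pyridyl member's at 38.6 kcal/mol in free energy; between the two lies a gap of 5.0 kcal/mol, the 4-pyridyl member being the lower.

Going from electronic energy to free energy, the barrier of the chloro member moves by -5.4 kcal/mol, that of the 4-pyridyl member by -5.0 kcal/mol; the 4-pyridyl member's barrier less the chloro member's makes a gap of -5.4 kcal/mol before the change and of -5.0 kcal/mol after, a move of 0.4 kcal/mol.

With 65 pairs of 69 reactions of this class counted, a single barrier moves by a median of 5.0 kcal/mol, the gap of a pair by a median of 1.0 kcal/mol, signs left aside; eight of ten gaps stay within 1.9 kcal/mol; the order that is called in electronic energy, in 24 pairs, stands in free energy in 16, is turned round in 1 and is too close to call in 7; this pair is one of those counted.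

If a further pair of this class is in question, take the gap in electronic energy as the estimate of the gap in free energy, usually to within 1.9 kcal/mol; the barriers themselves move at least twice as far: 5.0 kcal/mol in the median against 1.0 kcal/mol; none of these numbers says how accurate the harmonic treatment is.

With 0.4 kcal/mol, the move of this pair's gap lies within the allowance of 1.9 kcal/mol; and the order stands: the lower barrier is the 4-pyridyl member's in electronic energy and in free energy.

How often such an estimate holds was counted on some computed cases of the class; for further cases it may hold less often.

Outside that comparison, on the same geometries, the more reliable ωB97M-V/def2-TZVP gives electronic barriers of 38.0 kcal/mol for the chloro member and 34.0 kcal/mol for the 4-pyridyl member.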